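At the reactant end of the path stand two partners, `FC[C:3](CF)=[O+:4][O-:1]` and `C1COC(C[OH:5])O1`. On one side, C3 carries two fluorine-bearing methylene groups and a double bond to O4; O4 carries a formal positive charge and is joined to O1, which carries a formal negative charge. On the other side, O5 bears H5 and is tied through a methylene group to a five-membered ring that holds two oxygen atoms. The step as drawn is `FC[C:3](CF)=[O+:4][O-:1].C1COC(C[OH:5])O1>>FC[C:3](CF)([O:4][OH:1])[O:5]CC1OCCO1`. The step drawn here, read from left to right, is an addition of the O-H bond of a single water or alcohol molecule across a carbonyl oxide, computed in the gas phase.

Read from the drawing, two bonds form and one breaks: C3-O5 and O1-H5 are new, and O5-H5 is lost. C3-O4 drops to a single bond. C3, O4 and O1 make a chain of three atoms, and its two ends, C3 and O1, are the atoms that receive the new bonds: O5 goes to C3 and H5 goes to O1. In the drawn product, C3 carries four single bonds, two to the methylene carbons, one to O4 and one to O5. The drawing leaves open the height of the barrier, the place of the transition state on the path, and the way the changes at C3 and at H5 stand to one another.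

Two conventions apply to all that comes. The bond orders are of Wiberg's kind, in the IAO basis. The setting, unless another is named: electronic energy, B3LYP-D3(BJ)/def2-SVP, the gas phase, with a barrier measured from the complex of the two partners.

The bonds to watch are C3-O5, O1-H5 and O5-H5. In the calculation, 25% of the way along the stretch of the path in which the bonds change, the electronic energy at B3LYP-D3(BJ)/def2-SVP in the gas phase lies 9.1 kcal/mol above the complex of the two partners; C3-O5 measures 2.06 Å (bond order 0.28), O1-H5 measures 1.48 Å (0.26), O5-H5 measures 1.06 Å (0.62). Where does the transition state lie? 31% of the stretch of the path in which the bonds change lies before the transition state. How far have the bond changes come there? Judged by how far the bond changes have come at the transition state, 28% on average (under 40% early, over 60% late), the transition state is early; the per cent of the stretch says where it lies on the way, which is another measure. How high is the barrier? The calculation gives a barrier of 9.4 kcal/mol at B3LYP-D3(BJ)/def2-SVP in the gas phase, in electronic energy, above the complex of the two partners. Beside it stands a barrier of 9.8 kcal/mol at ωB97M-V/def2-TZVP//B3LYP-D3(BJ)/def2-SVP in the gas phase, in electronic energy, above the complex of the two partners. The path runs in one stage.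

Do O1-H5 and O5-H5 change one after the other, or as a pair? Along the path O1-H5 and O5-H5 change together. And how do these two bonds compare at the transition state? O1-H5 and O5-H5 are about equally far along at the transition state. Where on the path is each of the three drawn bonds half changed? C3-O5 is half changed at 41% of the stretch of the path in which the bonds change; O1-H5 is half changed at 39% of that stretch; O5-H5 is half changed at 40% of that stretch.

Beyond the transition state, the bonds to read again are C3-O5, O1-H5 and O5-H5. Then, 97% of the way along the stretch of the path in which the bonds change, the electronic energy at B3LYP-D3(BJ)/def2-SVP in the gas phase lies 22.2 kcal/mol below the complex of the two partners; C3-O5 measures 1.43 Å (bond order 0.93), O1-H5 measures 0.98 Å (0.81), O5-H5 measures 1.87 Å (0.06). From the point at 97% of that stretch the energy has 4.7 kcal/mol yet to fall to the minimum at the product end of the path. In the calculation the step has a -26.9 kcal/mol reaction energy at B3LYP-D3(BJ)/def2-SVP in the gas phase, in electronic energy, between the minima at the two ends of the path.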